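A: How high is the barrier for this step?

B: Take the drawing first, a tert-butyl phenyl chromanone beside a ruthenium hydride pincer complex: `CC(C)(C)c1ccc2c(c1)[C:5](=[O:2])[C@H](c1ccccc1)CO2.[RuH2:1]<-1<-2(<-[C-]#[O+])<-[NH:4](CC[P]2(C)C)CC[P]1(C)C>>CC(C)(C)c1ccc2c(c1)[C@H:5]([O-:2])[C@H](c1ccccc1)CO2.[RuH+:1]<-1<-2(<-[P](C)(C)CC[NH:4]1CC[P]2(C)C)<-[C-]#[O+]`. The neural network potential OrbMol v2 supplied both energies and geometries.

A: I read a ketone, with C5 double-bonded to O2, in a six-membered ring that holds a ring oxygen. That ring is fused to a benzene ring carrying the tert-butyl group, and the phenyl group sits on the carbon next to C5. What sits on the metal?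

B: In the starting complex Ru1 holds carbon monoxide and an amine pincer with two dimethylphosphino arms. Ru1 also carries H1 and a second hydride, and N4 carries H4.

A: Which atoms move?

B: As drawn, C5-H1 forms, and Ru1-H1 breaks. The end drawing gives C5 a defined configuration and puts the negative charge on O2. The change drawn is a hydride transfer from ruthenium to a carbonyl carbon, which gives an ion pair.

A: The drawing leaves some matters open. How do the partners lie before the step?

B: At the start the two drawn molecules form one complex. Bond lengths at the start and the end are left out, as too few were checked.

A: What becomes of H4, the other hydrogen in reach of O2?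

B: H4 stays on N4, and at the end it holds O2 in an ion pair, and its own move was not followed.

A: After the step, has H1 parted from the metal?

B: At the end H1 still bridges to Ru1, though no bond is drawn.

A: What does the saddle point look like?

B: C5-H1 is 1.60 Å in the transition structure, and Ru1-H1 comes to 1.77 Å at the saddle. The angle Ru1-H1-C5 is 149° at the transition state. At the transition state O2-C5 reads 1.25 Å. On the pincer side, O2···H4 is 1.73 Å in the transition structure, and N4-H4 is 1.04 Å in the transition structure. The angle N4-H4-O2 is 162° at the saddle. Ru1-N4 is 2.18 Å at the saddle.

A: Now the energies, please.

B: OrbMol v2 was fitted to ωB97M-V/def2-TZVPD, and a small network taught at this level on like steps corrected its electronic energies. Zero-point energy is not part of the electronic energies, while a hydrogen moves in this step. The scale is gas-phase electronic energy, from the starting form. The step takes a climb of 7.7 kcal/mol to the saddle point. Just one starting conformer and arrangement of the partners was followed.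

A: And after the step?

B: The second minimum sits 4.3 kcal/mol above the first. That leaves a return barrier of 3.4 kcal/mol. This is one step of the cycle, from a complex treated as formed.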